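`CS[C:4](=[S:2])[O:7][C@@H:8](C)[CH2:3]C#N`

H3-S2 has to be made, and H3-C3 and C8-O7 have to be broken, in `CS[C:4](=[S:2])[O:7][C@@H:8](C)[CH2:3]C#N>>CS[C:4]([SH:2])=[O:7].C/[CH:8]=[CH:3]\C#N`. As drawn, from left to right, this step is a Chugaev elimination.

The reactant, `CS[C:4](=[S:2])[O:7][C@@H:8](C)[CH2:3]C#N`, is a dithiocarbonate ester. Its central carbon, C4, bears three groups: a methylthio group, the thione sulfur S2 joined by a double bond, and O7 joined by a single bond. O7 links this unit to C8, a stereocentre that carries a methyl group, one hydrogen and C3. C3 is a methylene carbon that carries the cyano group and two hydrogens, and H3 is the one of these two that moves. The chain S2, C4, O7, C8, C3, H3 connects the two atoms that become bonded, and at the saddle point these reacting atoms form a ring of six atoms.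

One bond forms and two break: H3 passes from C3 to S2 in the same step in which C8-O7 breaks. Three further bonds change their order: C3-C8 rises to a double bond, O7-C4 rises to a double bond, and C4-S2 drops to a single bond. One molecule gives two. In `CS[C:4](=[O:7])[SH:2]`, C4 is a carbonyl carbon and S2 is a thiol sulfur bearing the former H3. In `C/[CH:8]=[CH:3]\C#N`, an unsaturated nitrile, the new double bond joins C8, with its methyl group, to C3, with its cyano group, and these two groups are drawn cis.

On geometries from B3LYP-D3(BJ)/def2-SVP throughout: electronic energies in the gas phase, with barriers from the reactant at its lowest located minimum. -1.2 kcal/mol: by so much this step's barrier moves from B3LYP-D3(BJ)/def2-SVP, 36.2 kcal/mol, to B3LYP-D3(BJ)/def2-TZVP, 35.0 kcal/mol. That move has a median of -1.6 kcal/mol in its class (105 steps computed alike) and runs from -2.3 kcal/mol to -1.0 kcal/mol in eight of ten: this step lies inside that span. For a next step of this class computed alike: add the class's median to the barrier at B3LYP-D3(BJ)/def2-SVP and allow for 0.7 kcal/mol: in eight of ten or more of these steps the sum lay that near the barrier at B3LYP-D3(BJ)/def2-TZVP. This step's own sum, 34.6 kcal/mol, misses its barrier at B3LYP-D3(BJ)/def2-TZVP by 0.4 kcal/mol: within the allowance; with nothing added the two barriers lie 1.2 kcal/mol apart; this step is one of the 105 steps counted.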